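What happens, bond by bond, when `C[CH:3]=[N+:7]=[N-:6].NC(=O)[CH:5]=[CH2:4]>>C[C@@H:3]1[N:7]=[N:6][C@H:5](C(N)=O)[CH2:4]1` runs, and how high is the barrier?

Start with the bonds. C3-C4 forms and N6-C5 forms: those are the two new bonds, and each of them joins one reacting molecule to the other. No bond breaks outright as drawn. C3-N7 drops to a single bond, and C4-C5 drops to a single bond. N7-N6 is drawn as a double bond on both sides of the arrow.

Now read the two molecules one at a time. In the diazo compound a chain of three atoms runs from C3 through N7 to N6. C3 carries a methyl group and one hydrogen, N7 bears a formal positive charge and N6 a formal negative one. In the other molecule, C4 is the methylene end of the double bond and C5 is the carbon that carries the amide group.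

The two ends of the chain are C3 and N6, and the two carbons of the double bond are C4 and C5, so each end of the chain finds one carbon. The labels say which: C3 goes to the methylene end, and N6 goes to the carbon with the amide group. That places the amide group on the carbon next to N6 in the product, and it leaves C4 as a methylene between C3 and C5. The product's ring has five members: C3, N7, N6, C5 and C4. Its formal charges are gone: N7 and N6 are neutral, joined by a double bond, and each of them has one ring carbon as its other neighbour. C3 and C5 are both stereocentres as drawn, C3 with the methyl group and C5 with the amide group.

All of this happens in the same step, and at the saddle point the reacting atoms form a ring of five atoms, with the amide carbonyl group s-cis to the reacting C4-C5 double bond. How high is the barrier to that saddle point?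

Each number in a solvent rests on single points at the gas-phase geometries, in electronic energy at B3LYP-D3(BJ)/def2-SVP, and is set against the gas phase; the barrier is counted from the complex of the two partners; up to 0.5 kcal/mol counts as about the same. For this ring closure the calculation finds a barrier of 10.0 kcal/mol in the gas phase. Acetonitrile lowers the barrier by 0.7 kcal/mol in the conductor-like model and lowers it by 0.4 kcal/mol in SMD: the second counts as about the same as in the gas phase. Toluene lowers the barrier by 0.3 kcal/mol in the conductor-like model and leaves it unchanged to the tenth of a kcal/mol in SMD: both count as about the same as in the gas phase. Between the two solvents in the conductor-like model the barrier differs by 0.4 kcal/mol, which counts as about the same. By charge is meant the IAO charge. The labelled atoms are C3, the carbon with the methyl group, the two nitrogens N7 and N6, the methylene carbon C4 and C5, the carbon with the amide group: at them C3-C4 and N6-C5 form, C3-N7 drops to a single bond and C4-C5 drops to a single bond. At the transition state the labelled atoms bear 0.21 e less charge, signs aside, than at the reactant end of the path. Of every 100 steps computed alike whose labelled atoms bear over 0.10 e less charge, signs aside, at the transition state, acetonitrile in the conductor-like model lowers the barrier in 31, leaves it about the same in 36 and raises it in 33: this step is one of the 31 with the lower barrier; in SMD acetonitrile leaves this step's barrier about the same.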